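`CS[C:9](=[S:6])[O:2][CH2:8][CH2:3]C1CCC1`

The bonds to be made and broken, H3-S6, H3-C3 and C8-O2, stand in the reaction as drawn: `CS[C:9](=[S:6])[O:2][CH2:8][CH2:3]C1CCC1>>CS[C:9]([SH:6])=[O:2].C1CC([CH:3]=[CH2:8])C1`. As drawn, from left to right, this step is a Chugaev elimination. The reactant, `CS[C:9](=[S:6])[O:2][CH2:8][CH2:3]C1CCC1`, is a single molecule built around C9, which is double-bonded to S6, singly bonded to O2, and carries a methylthio group. O2 bears a two-carbon chain: C8 is a methylene joined to O2 and to C3, and C3 carries H3, a further hydrogen and a cyclobutyl ring. Two molecules stand on the other side. One of them, `CS[C:9](=[O:2])[SH:6]`, keeps the methylthio group on C9 and has a thiol hydrogen, H3, on S6. The other, `[CH2:8]=[CH:3]C1CCC1`, is vinylcyclobutane, with the cyclobutyl ring on C3 and with C8 as a terminal methylene. H3 passes from C3 to S6: H3-C3 is lost and H3-S6 is the new bond. C8-O2 breaks, which parts the two-carbon chain from O2. C3-C8 rises to a double bond, O2-C9 rises to a double bond, and C9-S6 drops to a single bond. The reacting atoms H3, S6, C9, O2, C8 and C3 form a ring of six atoms. Reaction energies are differences between the separate, relaxed molecules of the two sides; the comparison is of electronic energies in the gas phase; one set of geometries, optimised at B3LYP-D3(BJ)/def2-SVP, serves both levels. This step's reaction energy reads 14.6 kcal/mol at B3LYP-D3(BJ)/def2-SVP and 12.2 kcal/mol at ωB97M-V/def2-TZVP; that is a shift of -2.4 kcal/mol. Over 148 counted steps of this class, the median shift is -2.2 kcal/mol and eight of ten fall between -3.2 kcal/mol and -0.7 kcal/mol; this step, one of those counted, lies inside that span. On a further step of the class, the class's rule gives that step's reaction energy at ωB97M-V/def2-TZVP as the one at B3LYP-D3(BJ)/def2-SVP less 2.2 kcal/mol; 1.5 kcal/mol is the margin, as far as that span reaches from the median; what the margin covers is the shift's spread among the counted steps, not the error of either level. Worked on this step, 14.6 kcal/mol less 2.2 kcal/mol makes 12.4 kcal/mol; at ωB97M-V/def2-TZVP the calculation gives 12.2 kcal/mol, 0.2 kcal/mol away, inside the margin.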